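Start with the bonds that have to be made and broken in `C=CC[N+:5](=[CH2:7])[O-:9].COC(=O)[CH:1]=[CH2:2]>>C=CC[N:5]1[CH2:7][C@@H:1](C(=O)OC)[CH2:2][O:9]1`. C7-C1 forms and O9-C2 forms, and those are the two new bonds. Nothing has to be broken outright: C7-N5 drops to a single bond, C1-C2 drops to a single bond, and N5-O9 is drawn single on both sides.

Now the partners. The nitrone `C=CC[N+:5](=[CH2:7])[O-:9]` has N5 in the middle of its reacting unit: N5 carries the allyl group, a double bond to the methylene carbon C7 and a single bond to O9. As drawn, N5 has a formal plus charge and O9 a formal minus. Methyl acrylate `[CH2:2]=[CH:1]C(=O)OC` brings a carbon-carbon double bond: C1 carries the ester group and C2 is the plain methylene end.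

Reading across the arrow, C7 goes to the ester-bearing carbon C1, and O9 goes to the methylene end C2. The product `C=CC[N:5]1[CH2:7][C@@H:1](C(=O)OC)[CH2:2][O:9]1` is a five-membered ring, running N5, C7, C1, C2, O9 and back to N5, and its drawing has no formal charges. C7 starts as a methylene carbon doubly bonded to N5 and ends as a ring methylene between N5 and C1. C2 starts as the end of the alkene and ends as a ring methylene between C1 and O9. The ester group on C1 and the allyl group on N5 come through intact as drawn, and the double bond of the allyl group is there on both sides. C1 ends up with four different neighbours, the ester carbon, C7, C2 and a hydrogen, and the product is drawn as a single configuration at that carbon.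

The transition state of this step is exo, with the ester carbonyl group s-trans to the reacting double bond beside it, and at that saddle point the reacting atoms form a ring of five atoms.

Energies are electronic, at B3LYP-D3(BJ)/def2-SVP; the barrier is counted from the complex of the two partners; each number in a solvent rests on single points at the gas-phase geometries and is set against the gas phase; 0.5 kcal/mol or less counts as about the same. For this step the calculation gives a barrier of 11.2 kcal/mol in the gas phase. For acetonitrile, the conductor-like model lowers the barrier by 0.2 kcal/mol; SMD lowers it by 0.7 kcal/mol: the first counts as about the same as in the gas phase. For toluene, the conductor-like model lowers the barrier by 0.2 kcal/mol; SMD lowers it by 0.6 kcal/mol: the first counts as about the same as in the gas phase. Acetonitrile and toluene leave the barrier about where the other does, 0.0 kcal/mol apart, both in the conductor-like model. By charge is meant the IAO charge.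

The labelled atoms are the ring atoms of the product as drawn, C1 and C2 from the acrylate and N5, C7 and O9 from the nitrone, and the bonds that change at them are C7-C1 and O9-C2, which form, C7-N5 and C1-C2, which drop to a single bond, and N5-O9, which changes in its computed bond order though it is drawn single on both sides. Signs aside, the labelled atoms bear 0.29 e less charge at the transition state than at the reactant end of the path. Of every 100 steps computed alike whose labelled atoms bear over 0.10 e less charge, signs aside, at the transition state, acetonitrile in the conductor-like model lowers the barrier in 31, leaves it about the same in 37 and raises it in 32: this step is one of the 37 with about the same barrier; in SMD acetonitrile lowers this step's barrier.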